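Read the groups at the reacting atoms straight off the drawing: `[H]/[N:6]=[CH:1]\C.C[CH2:7][CH:3](CN)[OH:9]>>NC[CH:3]=[O:9].C[CH:1]([NH2:6])[CH2:7]C`. A class here gathers steps in which the same bonds change; in this step a carbon-carbon bond forms, a hydrogen-nitrogen bond forms, a carbon-carbon bond breaks, a hydrogen-oxygen bond breaks, a carbon-oxygen single bond becomes a double bond and a carbon-nitrogen double bond becomes a single bond; its fellow members are steps that start from two molecules, from a public data set, recomputed here. In the steps of one class the same bonds change and the same ones share an atom; the members have at most 10 non-hydrogen atoms.

What are the two molecules? The first is an imine: C1 carries a methyl group and one hydrogen and stands double-bonded to N6, and N6 carries one hydrogen of its own. The second is an amino alcohol. What sits on C3? You find four things there: the hydroxyl group made of O9 and H9, an aminomethyl group, one hydrogen, and C7. C7 is the methylene end of an ethyl group.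

Which bonds change, and between which atoms? On the alcohol, C7-C3 breaks and H9-O9 breaks. Between the two molecules, C1-C7 forms and N6-H9 forms. C3-O9 rises to a double bond, and C1-N6 drops to a single bond. Where is the ring? It belongs to the saddle point, where C1, N6, H9, O9, C3 and C7 form a ring of six atoms.

What is new in the products? One is an aldehyde, with C3 now bearing a carbonyl oxygen, O9. The other is an amine: C1 now bears the ethyl group through the new bond to C7, and N6 now bears two hydrogens, the former H9 among them.

In this class two molecules meet at the saddle point; its barriers here are measured from the separated molecules, at B3LYP-D3(BJ)/def2-SVP, on that level's own geometries and harmonic frequencies, each gas ideal at 1 atm, 298.15 K. To the electronic barrier are added the changes in zero-point energy and thermal enthalpy and the entropy term, which is minus the temperature times the change in entropy. This step's barrier is 60.1 kcal/mol in electronic energy and 70.2 kcal/mol in free energy: a correction of +10.1 kcal/mol. +11.8 kcal/mol is the entropy term by itself: where two molecules moved and turned freely, one unit does so at the saddle point, and the rest has become vibration. Among 129 steps of this class the correction runs from +9.9 kcal/mol to +12.4 kcal/mol in four cases of five, with +11.1 kcal/mol as its median; the step told here lies inside that range. Adding 11.1 kcal/mol to the electronic barrier of each of these steps gave the one in free energy to within 1.3 kcal/mol in at least four cases in five: the margin to keep. 60.1 kcal/mol plus 11.1 kcal/mol makes 71.2 kcal/mol; computed: 70.2 kcal/mol; the gap, 1.0 kcal/mol, lies inside the margin. With the geometries unchanged, a better level, ωB97M-V/def2-TZVP, gives this step an electronic barrier of 70.5 kcal/mol.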